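`C/[N+:6]([CH2-:9])=[CH:8]\C#N.C/[CH:3]=[CH:7]/[N+](=O)[O-]`

Let us start at the board with the bonds that have to be made: C8-C7 forms and C9-C3 forms, and nothing is marked as breaking. The two partners are `C/[N+:6]([CH2-:9])=[CH:8]\C#N` and `C/[CH:3]=[CH:7]/[N+](=O)[O-]`. In the ylide, N6 carries the formal positive charge and a methyl group, C9 is the methylene end with the formal negative charge, and C8 bears the cyano group. In the alkene, C3 bears a methyl group and C7 the nitro group. C7-C3 drops to a single bond, and so does N6-C8. Join the ends as stated and we get `C[N:6]1[CH2:9][C@@H:3](C)[C@H:7]([N+](=O)[O-])[C@H:8]1C#N`, a ring of five atoms as drawn: one nitrogen and four carbons. The saddle point that the calculation located has the exo shape.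

Now the questions. How high is the barrier of this step? And which number do we mean when we say that word, given one saddle point and several kinds of energy to quote it in?

We need a convention before any number goes on the board: energies are given in electronic energy at ωB97M-V/def2-TZVP//B3LYP-D3(BJ)/def2-SVP in the gas phase, unless something else is named, and a barrier is counted from the separated molecules. On that footing the calculation finds a barrier of -2.4 kcal/mol in electronic energy above the separated molecules at ωB97M-V/def2-TZVP//B3LYP-D3(BJ)/def2-SVP in the gas phase.

Next we walk through the kinds of energy one at a time. For the vibrational ground level, going from electronic energy to electronic energy with zero-point energy at B3LYP-D3(BJ)/def2-SVP in the gas phase raises the barrier, counted from the separated molecules, by 1.8 kcal/mol. With that correction in place we have a barrier of -0.6 kcal/mol in electronic energy with zero-point energy above the separated molecules at ωB97M-V/def2-TZVP//B3LYP-D3(BJ)/def2-SVP in the gas phase. Turning to the thermal terms, the computed result is a barrier of -1.2 kcal/mol in enthalpy above the separated molecules at ωB97M-V/def2-TZVP//B3LYP-D3(BJ)/def2-SVP in the gas phase.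

Then comes the quantity that a rate depends on. The free energy of activation is the difference in Gibbs energy between the transition state and the chosen reference state of the reactants, at a stated temperature and standard state. What does that change of kind do to our number? Here going from electronic energy to free energy (harmonic, 1 atm) at B3LYP-D3(BJ)/def2-SVP in the gas phase raises the barrier, counted from the separated molecules, by 14.8 kcal/mol. For this step we then read a barrier of 12.4 kcal/mol in free energy (harmonic, 1 atm) above the separated molecules at ωB97M-V/def2-TZVP//B3LYP-D3(BJ)/def2-SVP in the gas phase.

Two further choices remain within the free energy. One is how the low modes are handled, and with the other treatment we obtain a barrier of 13.0 kcal/mol in free energy (low modes after Grimme, 1 atm) above the separated molecules at ωB97M-V/def2-TZVP//B3LYP-D3(BJ)/def2-SVP in the gas phase. The other is the standard state. In the harmonic treatment the same saddle point shows a barrier of 10.5 kcal/mol in free energy (harmonic, 1 M) above the separated molecules at ωB97M-V/def2-TZVP//B3LYP-D3(BJ)/def2-SVP in the gas phase. With both choices changed, the optimised structure yields a barrier of 11.1 kcal/mol in free energy (low modes after Grimme, 1 M) above the separated molecules at ωB97M-V/def2-TZVP//B3LYP-D3(BJ)/def2-SVP in the gas phase.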